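The bonds that have to be made and broken stand in the labelled reaction `O=[S:7]1(=O)[CH2:6][CH:4]=[CH:10][CH:3]=[C:5](C2OCCO2)[CH2:8]1>>O=[S:7]=O.C1COC([C:5](/[CH:3]=[CH:10]\[CH:4]=[CH2:6])=[CH2:8])O1`. The step drawn here, read from left to right, is a cheletropic loss of sulfur dioxide from a 2,7-dihydrothiepine 1,1-dioxide to a hexa-1,3,5-triene whose middle double bond is cis along the chain. The reactant is a seven-membered ring of six carbons and one sulfur, S7, which carries two oxygens and is bonded to the ring carbons C6 and C8. Both C6 and C8 are methylene carbons, each bearing two hydrogens. Around the ring from C6, the atoms run through C4, C10 and C3 to C5, and C5 is bonded to C8. The ring double bonds are C4-C10 and C3-C5. C4, C10 and C3 each bear one hydrogen, while C5 bears a dioxolane ring, attached through the carbon between its two oxygens. C6-S7 and C8-S7 break in the same step, and no bond forms between atoms that were apart. S7 leaves with its two oxygens as sulfur dioxide. C6-C4, C10-C3 and C5-C8 each rise to a double bond, and C4-C10 and C3-C5 each drop to a single bond. In the open chain of six carbons, C6 and C8 are now terminal methylene carbons. Barriers from the reactant at its lowest located minimum, in electronic energy, in the gas phase, on geometries optimised at B3LYP-D3(BJ)/def2-SVP. +5.4 kcal/mol: by so much this step's barrier moves from B3LYP-D3(BJ)/def2-SVP, 20.0 kcal/mol, to B3LYP-D3(BJ)/def2-TZVP, 25.4 kcal/mol. The class's own record, 109 steps computed alike: a median move of +4.9 kcal/mol, eight of ten from +4.3 kcal/mol to +5.3 kcal/mol: this step lies over the upper end of that span. The barrier at B3LYP-D3(BJ)/def2-TZVP of a next step computed alike is estimated by its barrier at B3LYP-D3(BJ)/def2-SVP with the class's median added, give or take 0.6 kcal/mol: of the steps counted, eight of ten or more bear that out. If nothing is added, this step's barrier at B3LYP-D3(BJ)/def2-SVP is 5.4 kcal/mol off the one at B3LYP-D3(BJ)/def2-TZVP; adding the median gives 24.9 kcal/mol and leaves 0.5 kcal/mol: within the allowance; the allowance is the greater distance from the median to an end of the span, so a step past the end nearer the median may still lie within it. This step is itself among the 109 steps counted. This step's barrier is better taken from ωB97M-V/def2-TZVP, which on the same geometries gives 36.9 kcal/mol.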